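`c1ccc([C:1]([O:4][CH2:3][CH:8]=[CH2:5])=[S:7])cc1>>c1ccc([C:1](=[O:4])[S:7][CH2:5][CH:8]=[CH2:3])cc1`

`CC(C)[C:1]([O:4][CH2:3][CH:8]=[CH2:5])=[S:7]>>CC(C)[C:1](=[O:4])[S:7][CH2:5][CH:8]=[CH2:3]`

The pair shown is made of two reactions of a single class: from left to right as drawn, a [3,3] rearrangement of an O-allylic thiono compound to the S-allylic thiolo compound, drawn as one step each time.

Note to self: the reacting core is identical in the phenyl member and the isopropyl member, with the same six labelled atoms and the same bond changes, so I write the bonds down once. Left-hand side, both members: C1 is double-bonded to S7 and single-bonded to O4, and O4 carries the three-carbon allyl chain through C3. That chain runs C3, C8, C5, with its double bond between C8 and C5. Right-hand side, both members: C1 is double-bonded to O4 and single-bonded to S7, and S7 carries the chain through C5, with the double bond between C8 and C3. New on the right: the S7-C5 bond forms. Gone from the left: the O4-C3 bond breaks. C1-O4 rises to a double bond and S7-C1 drops to a single bond. C3-C8 rises to a double bond and C8-C5 drops to a single bond. The one thing changed from member to member is the group on C1: a phenyl ring in the phenyl member, an isopropyl group in the isopropyl member. On both sides that group is bonded straight to C1, an atom whose bonds change.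

Either member's reaction energy is a difference between the reactant and the product, each at its lowest located minimum: right-hand side less left-hand side; reactants and products keep the structures optimised at B3LYP-D3(BJ)/def2-SVP, at whichever level their energy is computed; lower means more negative or less positive, and a lower member is named only where the two differ by more than 1.0 kcal/mol; neither the kind of energy nor the medium changes: each number is an electronic reaction energy in the gas phase.

At B3LYP/def2-SVP the reaction energy of the phenyl member is -9.7 kcal/mol and that of the isopropyl member -13.3 kcal/mol; the isopropyl member's reaction energy is the lower of the two, by 3.6 kcal/mol.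

The reaction energies at B3LYP-D3(BJ)/def2-SVP are -10.9 kcal/mol (the phenyl member) and -12.3 kcal/mol (the isopropyl member), so that the isopropyl member lies 1.4 kcal/mol lower.

The difference, the isopropyl member's reaction energy less the phenyl member's, is what a formal exchange would cost or give: the isopropyl member's reaction forwards together with the phenyl member's backwards.

From B3LYP/def2-SVP to B3LYP-D3(BJ)/def2-SVP, -1.2 kcal/mol is the shift of the phenyl member's reaction energy and +1.0 kcal/mol that of the isopropyl member's; with its sign, the difference is -3.6 kcal/mol before and -1.4 kcal/mol after the change, 2.2 kcal/mol apart.

From 121 reactions of this class 143 pairs were formed and counted: a reaction energy shifts by 1.0 kcal/mol in the median, a difference by 1.1 kcal/mol (sizes only); eight in ten differences change by 2.0 kcal/mol at most; a lower member can be named at B3LYP/def2-SVP in 73 pairs: at B3LYP-D3(BJ)/def2-SVP the same member is lower in 40, the other in 3, and the call is too close in 30; that count includes this pair.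

Looking ahead to the next pair of this class, the difference at B3LYP/def2-SVP is kept as the estimate at B3LYP-D3(BJ)/def2-SVP, with 2.0 kcal/mol either way covering eight cases out of ten; the ranking is kept in 40 of 73 ranked pairs; for a single reaction energy the median shift, 1.0 kcal/mol, is not above the 1.1 kcal/mol by which a difference changes; agreement between the two settings is counted; the accuracy of either level is a separate matter.

Carried over unchanged, this pair's difference would be off by 2.2 kcal/mol, outside the 2.0 kcal/mol allowed; the isopropyl member stays the lower member, at B3LYP/def2-SVP and at B3LYP-D3(BJ)/def2-SVP.

How often such an estimate holds was counted on some computed cases of the class; for further cases it may hold less often.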